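Two bonds have to be made here, and we write them against the reaction as drawn, `CC(C)(C)[CH:4]=[N+:9]=[N-:7].c1coc([C:6]#[CH:8])n1>>CC(C)(C)[C@@H:4]1[N:9]=[N:7][C:6](c2ncco2)=[CH:8]1`: C4-C8 and N7-C6. Nothing is drawn as breaking outright. On the left, C4 carries the tert-butyl group and one hydrogen, and it is the carbon end of the diazo unit, with N9 in the middle and N7 at the end. In the alkyne, C6 carries the oxazole ring and C8 is the terminal carbon with its hydrogen. Joining C4 to C8 and N7 to C6 closes a five-membered ring of C4, N9, N7, C6 and C8. In that ring C4-N9 drops to a single bond, and C8-C6, drawn triple on the left, is drawn double. As drawn, from left to right, this step is a 1,3-dipolar cycloaddition of a diazo compound to an alkyne.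

The saddle point and the minima on both sides come from optimisation at B3LYP-D3(BJ)/def2-SVP, and at the saddle point the reacting atoms form a ring of five atoms. Every other level we take up is a single point on those geometries. So we put our questions on the board. How high is the barrier at the geometry's own level? What do the other levels give for this same saddle point? What reaction energy stands beside each barrier? And how far does each barrier lie from the reference value?

Before we write any energy, we fix the convention: what follows is electronic energy at B3LYP-D3(BJ)/def2-SVP in the gas phase, with each barrier counted from the separated molecules, wherever nothing else is named. For the saddle point itself, the calculation finds a 7.4 kcal/mol barrier above the separated molecules, in electronic energy at B3LYP-D3(BJ)/def2-SVP in the gas phase. Now we take the other levels, one name after another. The first single point brings a 12.3 kcal/mol barrier above the separated molecules, in electronic energy at M06-2X/def2-TZVP//B3LYP-D3(BJ)/def2-SVP in the gas phase. The second entry on the board is an 8.2 kcal/mol barrier above the separated molecules, in electronic energy at PBE0-D3(BJ)/def2-TZVP//B3LYP-D3(BJ)/def2-SVP in the gas phase. The third single point brings a 10.9 kcal/mol barrier above the separated molecules, in electronic energy at ωB97X-D/6-311+G(d,p)//B3LYP-D3(BJ)/def2-SVP in the gas phase.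

Now the two sides of the step, reactants against product. The optimised minima carry a reaction energy that comes to -59.8 kcal/mol between the separate, relaxed molecules of the two sides, in electronic energy at B3LYP-D3(BJ)/def2-SVP in the gas phase. Beside it we write a reaction energy that comes to -57.6 kcal/mol between the separate, relaxed molecules of the two sides, in electronic energy at M06-2X/def2-TZVP//B3LYP-D3(BJ)/def2-SVP in the gas phase. Then comes a reaction energy that comes to -65.0 kcal/mol between the separate, relaxed molecules of the two sides, in electronic energy at PBE0-D3(BJ)/def2-TZVP//B3LYP-D3(BJ)/def2-SVP in the gas phase. The last entry in this column is a reaction energy that comes to -62.9 kcal/mol between the separate, relaxed molecules of the two sides, in electronic energy at ωB97X-D/6-311+G(d,p)//B3LYP-D3(BJ)/def2-SVP in the gas phase.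

We return to the barriers and set each one against the geometry's own level, keeping the same order of names. With B3LYP-D3(BJ)/def2-SVP as the reference, M06-2X/def2-TZVP//B3LYP-D3(BJ)/def2-SVP gives a barrier, counted from the separated molecules, that is 4.9 kcal/mol higher, in electronic energy in the gas phase. Then, with B3LYP-D3(BJ)/def2-SVP as the reference, PBE0-D3(BJ)/def2-TZVP//B3LYP-D3(BJ)/def2-SVP moves the barrier, counted from the separated molecules, by no more than 0.8 kcal/mol, in electronic energy in the gas phase: the two values count as about the same. And with B3LYP-D3(BJ)/def2-SVP as the reference, ωB97X-D/6-311+G(d,p)//B3LYP-D3(BJ)/def2-SVP gives a barrier, counted from the separated molecules, that is 3.5 kcal/mol higher, in electronic energy in the gas phase.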